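`CN(C)[C:3](=[S:7])[O:9][CH2:1]/[CH:8]=[CH:6]/c1ccccc1F`

Start with what sits around the reacting atoms. C3 carries a dimethylamino group and is bonded to both S7 and O9, with the sulfur as its doubly bonded partner. O9 is joined to the methylene carbon C1, and C1 to C8. C8 is double-bonded to C6, which bears a phenyl ring with a fluorine next to the point of attachment. The whole change as drawn is `CN(C)[C:3](=[S:7])[O:9][CH2:1]/[CH:8]=[CH:6]/c1ccccc1F>>CN(C)[C:3]([S:7][C@@H:6](c1ccccc1F)[CH:8]=[CH2:1])=[O:9]`.

The step drawn here, read from left to right, is a [3,3] rearrangement of an O-allylic thiono compound to the S-allylic thiolo compound, drawn as one step.

Reading the two sides, S7-C6 forms and O9-C1 breaks. C3-O9 rises to a double bond and S7-C3 drops to a single bond, while C1-C8 rises to a double bond and C8-C6 drops to a single bond. So the carbon with the aryl ring takes the sulfur, and the alkene now stands at the end that once held the oxygen.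

The saddle point and the minima on both sides were optimised at B3LYP-D3(BJ)/def2-SVP, and every other level here is a single point on those geometries. At the saddle point the reacting atoms form a ring of six atoms, in a chair.

Anyone planning around this step wants a number, and that brings up some plain questions. How high is the barrier? How far does that figure differ from one level to the next? And where does the product sit against the reactant at each level?

For the energies, one convention applies: here the level is B3LYP-D3(BJ)/def2-SVP in the gas phase, energies are told in electronic energy and a barrier is measured from the reactant at its lowest located minimum, save where something else is named.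

Take the other levels one at a time, each as a change from the geometry's own level. In electronic energy in the gas phase, the change from B3LYP-D3(BJ)/def2-SVP to B3LYP/6-31G(d)//B3LYP-D3(BJ)/def2-SVP raises the barrier, counted from the reactant at its lowest located minimum, by 2.9 kcal/mol. Next, in electronic energy in the gas phase, the change from B3LYP-D3(BJ)/def2-SVP to M06-2X/6-311+G(d,p)//B3LYP-D3(BJ)/def2-SVP raises the barrier, counted from the reactant at its lowest located minimum, by 7.3 kcal/mol. Then, in electronic energy in the gas phase, the change from B3LYP-D3(BJ)/def2-SVP to ωB97M-V/def2-TZVP//B3LYP-D3(BJ)/def2-SVP raises the barrier, counted from the reactant at its lowest located minimum, by 6.2 kcal/mol.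

Now the barriers themselves, with the geometry's own level in front: level after level on the same structures (the saddle point and the minima on both sides, from B3LYP-D3(BJ)/def2-SVP), the barrier in electronic energy above the reactant at its lowest located minimum in the gas phase reads 26.4 kcal/mol at B3LYP-D3(BJ)/def2-SVP, 29.3 kcal/mol at B3LYP/6-31G(d), 33.7 kcal/mol at M06-2X/6-311+G(d,p) and 32.6 kcal/mol at ωB97M-V/def2-TZVP.

Now the overall change from the thiono side to the thiolo side. The calculation has a reaction energy that comes to -5.7 kcal/mol between the reactant and the product, each at its lowest located minimum, in electronic energy at B3LYP-D3(BJ)/def2-SVP in the gas phase. Beside it stands a reaction energy that comes to -2.3 kcal/mol between the reactant and the product, each at its lowest located minimum, in electronic energy at B3LYP/6-31G(d)//B3LYP-D3(BJ)/def2-SVP in the gas phase. The next single point gives a reaction energy that comes to -5.8 kcal/mol between the reactant and the product, each at its lowest located minimum, in electronic energy at M06-2X/6-311+G(d,p)//B3LYP-D3(BJ)/def2-SVP in the gas phase. The series closes with a reaction energy that comes to -7.9 kcal/mol between the reactant and the product, each at its lowest located minimum, in electronic energy at ωB97M-V/def2-TZVP//B3LYP-D3(BJ)/def2-SVP in the gas phase.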